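`Fc1ccccc1[C@:9]12O[C@H:4]([CH:1]=[CH:5]1)[C:2](C(F)(F)F)=[C:8]2C(F)(F)F>>Fc1ccccc1-[c:9]1o[cH:4][cH:1][cH:5]1.FC(F)(F)[C:2]#[C:8]C(F)(F)F`

`FC(F)(F)[C:2]1=[C:8](C(F)(F)F)[C@@H:9]2O[C@H:4]1[CH:1]=[CH:5]2>>FC(F)(F)[C:2]#[C:8]C(F)(F)F.o1[cH:9][cH:5][cH:1][cH:4]1`

Read from left to right, both reactions drawn here are of one class: each is a retro-Diels-Alder loss of an alkyne from a 7-oxanorbornadiene to a furan.

Start with the shared part: the 2-fluorophenyl member and the hydrogen member have one bicyclic core. The bridgehead atoms C9 and C4 are joined three ways: through the ring oxygen, through C5 and C1, which share a double bond, and through C8 and C2, which share the other double bond. C2 and C8 each carry a trifluoromethyl group. Two bonds break in both reactions, C9-C8 and C4-C2, and none forms. This cuts the C2 and C8 bridge out of the bicycle. C2-C8 rises to a triple bond. In the remaining ring, C9-C5 and C1-C4 each rise to a double bond, and C5-C1 drops to a single bond. The ring oxygen stays bound to both C9 and C4.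

The one group that changes is the group on C9: a 2-fluorophenyl ring in the 2-fluorophenyl member, a hydrogen atom in the hydrogen member. It sits directly on a reacting atom, C9, one end of a breaking bond. In the aryl ring, the fluorine stands on the carbon next to the one bonded to C9.

Both reactions give the same alkyne, with a trifluoromethyl group on each of C2 and C8. The other product of the 2-fluorophenyl member is a furan with the aryl ring on C9, beside the ring oxygen. The hydrogen member gives furan itself.

The barriers are told at B3LYP-D3(BJ)/def2-SVP, in the gas phase, all of them; no structure is optimised anew for the other kind of energy: geometries and harmonic frequencies are those of B3LYP-D3(BJ)/def2-SVP; the two barriers have one kind of zero: the reactant at its lowest located minimum; which barrier is the lower is said only for gaps over 1.0 kcal/mol; a free energy here means 298.15 K and an ideal gas at 1 atm for every molecule.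

In electronic energy the barrier is 28.1 kcal/mol for the 2-fluorophenyl member and 32.3 kcal/mol for the hydrogen member: the two lie 4.2 kcal/mol apart, and the 2-fluorophenyl member has the lower barrier.

The barriers in free energy are 25.5 kcal/mol for the 2-fluorophenyl member and 29.6 kcal/mol for the hydrogen member; the gap is 4.1 kcal/mol, and the lower barrier is the 2-fluorophenyl member's.

With the change of the kind of energy the 2-fluorophenyl member's barrier moves by -2.6 kcal/mol and the hydrogen member's by -2.7 kcal/mol; with its sign, as the hydrogen member's barrier less the 2-fluorophenyl member's, the gap reads +4.2 kcal/mol and then +4.1 kcal/mol: a move of 0.1 kcal/mol.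

Among 202 counted pairs that 157 reactions of the class form, a single barrier moves by a median of 3.7 kcal/mol, the gap of a pair by a median of 0.2 kcal/mol, signs left aside; eight of ten gaps keep within 0.5 kcal/mol; 95 of the pairs have a gap that is called in electronic energy: in free energy the order is kept in 82 of these, turned round in none and too close to call in 13; this pair is among those counted.

Turning to a further pair of the class, the gap in free energy is usually found within 0.5 kcal/mol of the gap in electronic energy; a single barrier is another matter: its median move, 3.7 kcal/mol, is at least twice the gap's, 0.2 kcal/mol; what is counted is how the change of the kind of energy carries through a pair, not the error of the harmonic treatment.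

This pair's gap moves by 0.1 kcal/mol, within the 0.5 kcal/mol that eight of ten keep; the order of the two holds, with the 2-fluorophenyl member the lower in electronic energy as in free energy.

How often such an estimate holds was counted on some computed cases of the class; for further cases it may hold less often.

With the geometries unchanged, a better level, ωB97M-V/def2-TZVP, gives electronic barriers of 35.2 kcal/mol for the 2-fluorophenyl member and 37.9 kcal/mol for the hydrogen member.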